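Look at the drawing first: `CC/[CH:1]=[CH:7]/[C:2](C)(C)[O:5][C:3](C(F)(F)F)=[NH:6]>>CC[C@@H:1]([CH:7]=[C:2](C)C)[NH:6][C:3](C(F)(F)F)=[O:5]`. What sits on the reacting atoms? C1 carries the ethyl group, C2 carries two methyl groups, and C3 carries the trifluoromethyl group along with O5 and N6. As drawn, from left to right, this step is a [3,3]-sigmatropic rearrangement of an allylic imidate to an amide (the Overman type).

Follow the arrows with me. N6-C1 forms and O5-C2 breaks. C3-O5 rises to a double bond, as does C2-C7, while N6-C3 and C7-C1 each drop to a single bond. At the saddle point the six atoms O5, C3, N6, C1, C7 and C2 make a ring, and its shape is a chair.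

What would you expect from these groups? The forecaster expected the two methyl groups on C2 to loosen the breaking bond and to stabilise positive character at that carbon. It expected the trifluoromethyl group to make N6 a weaker donor, at a slight cost in bond making at C1. The forecaster judged that the loosening would outweigh that cost. For the overall change the forecaster expected the amide to be much better stabilized than the imidate. It also expected the move of the alkene from disubstituted to trisubstituted to help.

So how high is the climb? Unless something else is named, barriers are counted from the reactant at its lowest located minimum and given in electronic energy, in the gas phase, at ωB97M-V/def2-TZVP//B3LYP-D3(BJ)/def2-SVP. The calculation gives a 30.1 kcal/mol barrier in electronic energy above the reactant at its lowest located minimum at ωB97M-V/def2-TZVP//B3LYP-D3(BJ)/def2-SVP in the gas phase. The blind forecast of 25.0 kcal/mol for the barrier in electronic energy above the reactant at its lowest located minimum at ωB97M-V/def2-TZVP//B3LYP-D3(BJ)/def2-SVP in the gas phase turned out 5.1 kcal/mol too low.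

Is that the only number you could quote for this saddle point? Take in the zero-point energy and you meet a 28.7 kcal/mol barrier in electronic energy with zero-point energy above the reactant at its lowest located minimum at ωB97M-V/def2-TZVP//B3LYP-D3(BJ)/def2-SVP in the gas phase. Then comes a 28.6 kcal/mol barrier in enthalpy above the reactant at its lowest located minimum at ωB97M-V/def2-TZVP//B3LYP-D3(BJ)/def2-SVP in the gas phase. Next stands a 29.1 kcal/mol barrier in free energy (harmonic, 1 atm) above the reactant at its lowest located minimum at ωB97M-V/def2-TZVP//B3LYP-D3(BJ)/def2-SVP in the gas phase.

What is the treatment of low modes after Grimme? Each vibration's entropy is placed between that of a harmonic oscillator and that of a free rotor, the softer the vibration the closer to the rotor, while zero-point energy and enthalpy stay harmonic. That treatment yields a 28.9 kcal/mol barrier in free energy (low modes after Grimme, 1 atm) above the reactant at its lowest located minimum at ωB97M-V/def2-TZVP//B3LYP-D3(BJ)/def2-SVP in the gas phase. Change the standard state and you find a 29.1 kcal/mol barrier in free energy (harmonic, 1 M) above the reactant at its lowest located minimum at ωB97M-V/def2-TZVP//B3LYP-D3(BJ)/def2-SVP in the gas phase, and beside it a 28.9 kcal/mol barrier in free energy (low modes after Grimme, 1 M) above the reactant at its lowest located minimum at ωB97M-V/def2-TZVP//B3LYP-D3(BJ)/def2-SVP in the gas phase.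

And the level of theory? Level after level on the same structures (the saddle point and the minima on both sides, from B3LYP-D3(BJ)/def2-SVP), the barrier in electronic energy above the reactant at its lowest located minimum in the gas phase reads 24.7 kcal/mol at B3LYP-D3(BJ)/def2-SVP, 33.8 kcal/mol at M06-2X/6-31G(d), 28.7 kcal/mol at ωB97X-D/6-311+G(d,p) and 30.1 kcal/mol at ωB97M-V/def2-TZVP. With B3LYP-D3(BJ)/def2-SVP as the reference, M06-2X/6-31G(d)//B3LYP-D3(BJ)/def2-SVP gives a barrier, counted from the reactant at its lowest located minimum, that is 9.1 kcal/mol higher, in electronic energy in the gas phase. Likewise, with B3LYP-D3(BJ)/def2-SVP as the reference, ωB97X-D/6-311+G(d,p)//B3LYP-D3(BJ)/def2-SVP gives a barrier, counted from the reactant at its lowest located minimum, that is 4.0 kcal/mol higher, in electronic energy in the gas phase.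

What about a surrounding medium? Going from the gas phase to a conductor-like polarizable continuum model of acetonitrile at B3LYP-D3(BJ)/def2-SVP, in electronic energy, lowers the barrier, counted from the reactant at its lowest located minimum, by 4.3 kcal/mol. Next to it, going from the gas phase to the SMD (solvation model based on density) continuum model of acetonitrile at B3LYP-D3(BJ)/def2-SVP, in electronic energy, lowers the barrier, counted from the reactant at its lowest located minimum, by 4.3 kcal/mol. Turning to the second solvent, going from the gas phase to a conductor-like polarizable continuum model of toluene at B3LYP-D3(BJ)/def2-SVP, in electronic energy, lowers the barrier, counted from the reactant at its lowest located minimum, by 2.3 kcal/mol. Its companion model tells you that going from the gas phase to the SMD (solvation model based on density) continuum model of toluene at B3LYP-D3(BJ)/def2-SVP, in electronic energy, lowers the barrier, counted from the reactant at its lowest located minimum, by 2.0 kcal/mol.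

Where does the step lead? The path has a reaction energy of -16.1 kcal/mol in electronic energy between the minima at the two ends of the path at ωB97M-V/def2-TZVP//B3LYP-D3(BJ)/def2-SVP in the gas phase. It also has a reaction energy of -19.2 kcal/mol in electronic energy between the minima at the two ends of the path at B3LYP-D3(BJ)/def2-SVP in the gas phase. The step shows a reaction energy of -18.1 kcal/mol in electronic energy between the reactant and the product, each at its lowest located minimum at ωB97M-V/def2-TZVP//B3LYP-D3(BJ)/def2-SVP in the gas phase. The blind forecast of -19.0 kcal/mol for the reaction energy in electronic energy between the reactant and the product, each at its lowest located minimum at ωB97M-V/def2-TZVP//B3LYP-D3(BJ)/def2-SVP in the gas phase turned out 0.9 kcal/mol too low, which counts as a hit.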